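The question is how high the barrier of this step stands, and how the number depends on the kind of energy and on the starting point of the count.

In `[CH:5]#[N+:1][CH2-:2]`, N1 bears a formal positive charge and joins C5, which carries one hydrogen, to C2, a methylene end with a formal negative charge. In `Clc1ccccc1C[C:7]#[CH:4]`, C4 is the terminal alkyne carbon with one hydrogen, and C7 is the internal alkyne carbon, bonded to a methylene group that leads to a benzene ring with an ortho chlorine. The step as drawn is `[CH:5]#[N+:1][CH2-:2].Clc1ccccc1C[C:7]#[CH:4]>>Clc1ccccc1C[C:7]1=[CH:4][CH2:2][N:1]=[CH:5]1`. As drawn, from left to right, this step is a 1,3-dipolar cycloaddition of a nitrile ylide to an alkyne. C5-C7 and C2-C4 are the two new bonds. The product, `Clc1ccccc1CC1=CCN=C1`, has a five-membered ring with one carbon-carbon double bond and one carbon-nitrogen double bond.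

The forecaster reasoned that a nitrile ylide should rank among the most reactive dipoles, and that its bent shape should leave little distortion to pay. The benzyl group and its chlorine were expected to change the barrier little. The forecaster reasoned that two strong new bonds would replace one alkyne pi bond and the weak pi system of the dipole. It reasoned that a high-energy dipole should make the step strongly exothermic.

The setting, unless another is named: electronic energy, ωB97M-V/def2-TZVP//B3LYP-D3(BJ)/def2-SVP, the gas phase, with a barrier measured from the separated molecules. The calculation gives an 8.2 kcal/mol barrier in electronic energy above the separated molecules at ωB97M-V/def2-TZVP//B3LYP-D3(BJ)/def2-SVP in the gas phase. On the height of this climb: the blind forecast of 7.0 kcal/mol for the barrier in electronic energy above the separated molecules at ωB97M-V/def2-TZVP//B3LYP-D3(BJ)/def2-SVP in the gas phase was 1.2 kcal/mol too low, which counts as a hit.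

The first correction brings a 9.3 kcal/mol barrier in electronic energy with zero-point energy above the separated molecules at ωB97M-V/def2-TZVP//B3LYP-D3(BJ)/def2-SVP in the gas phase. Enthalpy comes next with an 8.8 kcal/mol barrier in enthalpy above the separated molecules at ωB97M-V/def2-TZVP//B3LYP-D3(BJ)/def2-SVP in the gas phase. Free energy appears as a 20.9 kcal/mol barrier in free energy (harmonic, 1 atm) above the separated molecules at ωB97M-V/def2-TZVP//B3LYP-D3(BJ)/def2-SVP in the gas phase. The Grimme treatment gives a 21.6 kcal/mol barrier in free energy (low modes after Grimme, 1 atm) above the separated molecules at ωB97M-V/def2-TZVP//B3LYP-D3(BJ)/def2-SVP in the gas phase. A standard state fixes the reference to which a free energy refers, and for dissolved molecules that reference is a fixed molar concentration in place of a fixed gas pressure. On that reference the harmonic treatment gives a 19.0 kcal/mol barrier in free energy (harmonic, 1 M) above the separated molecules at ωB97M-V/def2-TZVP//B3LYP-D3(BJ)/def2-SVP in the gas phase. The Grimme treatment there gives a 19.7 kcal/mol barrier in free energy (low modes after Grimme, 1 M) above the separated molecules at ωB97M-V/def2-TZVP//B3LYP-D3(BJ)/def2-SVP in the gas phase.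

So far every barrier has started from the separated molecules. The second zero is the complex of the two partners at the reactant end of the path. From this minimum the step has a 12.9 kcal/mol barrier in electronic energy above the complex of the two partners at ωB97M-V/def2-TZVP//B3LYP-D3(BJ)/def2-SVP in the gas phase. In free energy the same start yields a 15.8 kcal/mol barrier in free energy (harmonic, 1 atm) above the complex of the two partners at ωB97M-V/def2-TZVP//B3LYP-D3(BJ)/def2-SVP in the gas phase.

The step leads to the product. It shows a -90.2 kcal/mol reaction energy in electronic energy between the minima at the two ends of the path at ωB97M-V/def2-TZVP//B3LYP-D3(BJ)/def2-SVP in the gas phase. It also shows a -95.4 kcal/mol reaction energy in electronic energy between the separate, relaxed molecules of the two sides at ωB97M-V/def2-TZVP//B3LYP-D3(BJ)/def2-SVP in the gas phase. The blind forecast of -65.0 kcal/mol for the reaction energy in electronic energy between the separate, relaxed molecules of the two sides at ωB97M-V/def2-TZVP//B3LYP-D3(BJ)/def2-SVP in the gas phase was 30.4 kcal/mol too high.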